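The forecaster saw `O=C1[C@H](CN1[NH:2][CH2:8])NC(=O)/C(=N/OC)c1csc(N)n1.N#C[CH:9]=[CH2:3]>>c1(N)nc(cs1)/C(C(=O)N[C@@H]1C(=O)N([NH:2][CH2:8][CH2:3][CH:9]C#N)C1)=N\OC`. Its first thought: the radical at C8 should be electron-rich and strongly nucleophilic.

I stay with that thought and read the drawing myself. C8 is a methylene end on N2. N2 sits on the nitrogen of a four-membered ring with a carbonyl group. C3 is the terminal carbon of the acrylonitrile, and C9 carries the cyano group. C8-C3 forms as the new bond. C3-C9 becomes single. In the product the unpaired electron sits on C9.

As drawn, the step is an attack of a carbon radical on an alkene that carries an acceptor group.

Now the reasons, in the forecaster's terms. The forecaster reasoned that the lone pair on N2 should donate into the singly occupied orbital at C8. It thought the acylated ring nitrogen should withdraw only a little. Acrylonitrile should offer a low-lying acceptor orbital, so the polar match should be favourable. The forecaster expected attack at C3 to give a stabilised radical on C9. It judged that a carbon-carbon sigma bond replacing a pi bond should make the step clearly exothermic. It expected an early transition state with a long forming bond. The electronic climb should be low. The forecaster assumed that counting from the associated partners should leave out the penalty of bringing them together. Soft modes should stiffen at the transition state, and that stiffening should add to the free energy. The forecaster concluded with one value for the barrier and one for C8-C3.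

Energies come next, and I want them on a stated footing. Numbers mean gas-phase free energy (298 K and 1 atm, low modes after Grimme), measured from the complex of the two partners. Behind the energies and structures stands a neural network potential, OrbMol v2.

How high is the step? The computation yields an 8.1 kcal/mol barrier. The blind forecast of 7.0 kcal/mol for the barrier lies 1.1 kcal/mol under the calculated value. Next comes a -20.4 kcal/mol reaction energy, between the two end minima. A single arrangement and conformer of the partners was followed, and a lower one is not ruled out.

I turn to the bonds, one at a time. C3-C9 is the alkene bond. I read C3-C9 at 1.33 Å at the reactant end, then C3-C9 at 1.36 Å at the saddle point, and C3-C9 at 1.49 Å in the path's last minimum.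

N2-C8 is my next bond. The optimised structures have N2-C8 of length 1.39 Å at the start of the path, then N2-C8 at 1.38 Å at the saddle, and N2-C8 at 1.46 Å in the path's last minimum.

The one bond left is C8-C3. I note C8-C3 of length 1.53 Å at the product end of the path. The calculation places C8-C3 at 2.29 Å at the saddle. The forecast of 2.33 Å for C8-C3 is 0.04 Å longer than the calculated value. The potential approximates ωB97M-V with def2-TZVPD.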